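Start at the reactant end of the path, where every bond is still as drawn. I read a result like this the way I read a planned synthesis, with the drawing in front of me and a pencil on the atoms that have to move. Here is the whole step, with labels on the reacting atoms: `N#CC[C:7]#[N+:6][S-:9].C/[CH:4]=[N:8]/c1ccc([N+](=O)[O-])cc1>>C[C@@H:4]1[C:7](CC#N)=[N:6][S:9][N:8]1c1ccc([N+](=O)[O-])cc1`. As drawn, from left to right, this step is a 1,3-dipolar cycloaddition of a nitrile sulfide to an imine. This way round is one of two ways in which these two partners could add; calculation alone does not settle which way such partners take in an experiment.

Now the atoms. In the nitrile sulfide, C7 carries a triple bond to N6, N6 carries the formal plus charge, and S9, bonded to N6, carries the formal minus charge. C7 also holds a methylene group, and that methylene group holds a cyano group, which stays untouched in the drawing. The imine has its double bond between C4 and N8. C4 holds a methyl group and one hydrogen, while N8 holds a benzene ring with a nitro group para to the nitrogen. Two bonds form: C7-C4 joins carbon to carbon, and S9-N8 joins sulfur to nitrogen. C4-N8 drops to a single bond. C7-N6 stands as a double bond in the drawn product, and the two formal charges are gone there. The drawn product holds a five-membered ring of two carbons, two nitrogens and one sulfur. The methyl group, the cyanomethyl arm and the nitrophenyl ring all hang off that ring.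

Two things I want from the path: where the top of the climb lies and what it costs. Some housekeeping comes in here. The setting, unless another is named: electronic energy, B3LYP-D3(BJ)/def2-SVP, the gas phase, with a barrier measured from the complex of the two partners. Bond orders are Wiberg bond orders in the IAO basis and charges are IAO charges.

Two gaps are worth following from here on, C7-C4 and S9-N8. 1% into the stretch of the path in which the bonds change, the electronic energy at B3LYP-D3(BJ)/def2-SVP in the gas phase stands at 12.0 kcal/mol above the complex of the two partners; C7-C4 is 2.59 Å long (bond order 0.05), S9-N8 is 2.96 Å long (0.04).

Where does the transition state lie? The transition state comes at 35% of the stretch of the path in which the bonds change. How far have the two new bonds come by then, going by bond order? The two forming bonds have made 34% of their change in bond order at the transition state, on average: by that measure (under 40% early, over 60% late) it is early; where it lies on the way, in per cent of the stretch, is another measure.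

How high is that point above the complex? The climb to it is a barrier that comes to 19.6 kcal/mol in electronic energy above the complex of the two partners at B3LYP-D3(BJ)/def2-SVP in the gas phase. The same point also carries a barrier that comes to 24.0 kcal/mol in electronic energy above the complex of the two partners at ωB97M-V/def2-TZVP//B3LYP-D3(BJ)/def2-SVP in the gas phase. The path has a single stage.

The ring atoms are what I check next, with C7-C4 and S9-N8 once more under the pencil. 98% into the stretch of the path in which the bonds change, the electronic energy at B3LYP-D3(BJ)/def2-SVP in the gas phase stands at 10.3 kcal/mol below the complex of the two partners; C7-C4 is 1.54 Å long (bond order 0.95), S9-N8 is 2.01 Å long (0.81). From the point at 98% of that stretch the energy has 11.6 kcal/mol yet to fall to the minimum at the product end of the path. The calculation gives a reaction energy that comes to -21.9 kcal/mol in electronic energy between the minima at the two ends of the path at B3LYP-D3(BJ)/def2-SVP in the gas phase. B3LYP-D3(BJ)/def2-SVP puts this step's reaction energy too high: on the same geometries ωB97M-V/def2-TZVP gives -31.2 kcal/mol.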